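The bonds to be made and broken, named by their atom labels, can be read from the reaction as drawn: `C/[CH:7]=[CH:2]/[CH2:6][SiH2:9]c1ccccc1F>>C[C@H:7]([CH:2]=[CH2:6])[SiH2:9]c1ccccc1F`. As drawn, from left to right, this step is a 1,3-silyl shift of an allylsilane. Si9-C7 forms and Si9-C6 breaks, so one bond to silicon is made and one is broken. The four reacting atoms are Si9, C6, C2 and C7. In the reactant, Si9 bears two hydrogens, an aromatic ring and the carbon chain. The aromatic ring is a benzene ring with one fluorine, which stands on the ring carbon next to the one bonded to Si9. The chain runs from Si9 to the methylene carbon C6, then on to C2 and C7, the two alkene carbons. C2 bears one hydrogen. C7 bears one hydrogen and a methyl group, and across the double bond this methyl group stands trans to C6. Between the carbons, C2-C7 drops to a single bond and C6-C2 rises to a double bond. In the product, silicon is attached to C7, the other end of the three-carbon unit. C7 now bears Si9, the methyl group, one hydrogen and a vinyl group made up of C2 and C6, and it is a stereocentre with the configuration drawn. C6 is now a terminal methylene carbon. Si9 bears the same two hydrogens and the same aromatic ring on both sides of the arrow. The geometries come from B3LYP-D3(BJ)/def2-SVP; the barriers, electronic energies in the gas phase, count from the reactant at its lowest located minimum. At B3LYP-D3(BJ)/def2-SVP this step's barrier is 52.3 kcal/mol, at B3LYP-D3(BJ)/def2-TZVP 50.5 kcal/mol: a move by -1.8 kcal/mol. In its class, 138 steps computed alike, the same change comes to -1.3 kcal/mol in the median and to between -1.6 kcal/mol and -0.9 kcal/mol in eight of ten: this step lies under the lower end of that span. What to allow for on a next step of this class computed alike: 0.4 kcal/mol around the barrier at B3LYP-D3(BJ)/def2-SVP with the class's median added, as in eight of ten or more of these steps. For this step the sum is 51.0 kcal/mol and the barrier at B3LYP-D3(BJ)/def2-TZVP 50.5 kcal/mol: 0.5 kcal/mol apart, outside the allowance; taken as it is, the barrier at B3LYP-D3(BJ)/def2-SVP misses that at B3LYP-D3(BJ)/def2-TZVP by 1.8 kcal/mol; this step is itself among the 138 steps counted.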